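Which bonds change, and between which labelled atoms, in the reaction `C[C:2](C)=[C:9]=O.CC[C:6](C)=[C:5]=O>>CC[C@@:6]1(C)[C:9](=O)[C:2](C)(C)[C:5]1=O`?

As drawn, from left to right, this step is a [2+2] cycloaddition of two ketenes to a cyclobutane-1,3-dione.

C2-C5 and C9-C6 are the bonds to be made: two new carbon-carbon bonds, each joining an atom of one molecule to an atom of the other. C2-C9 drops to a single bond, and C6-C5 drops to a single bond. The drawn structures show no bond broken outright, and the product holds every atom of both molecules.

One molecule, `C[C:2](C)=[C:9]=O`, is a ketene: C2 bears two methyl groups and a double bond to C9, and C9 bears a double bond to oxygen. The other molecule, `CC[C:6](C)=[C:5]=O`, is also a ketene: C6 bears one methyl group, one ethyl group and a double bond to C5, and C5 bears a double bond to oxygen. C9 and C5 each carry two double bonds, one to carbon and one to oxygen, and no substituent. C2 and C6 each carry one double bond and two alkyl groups.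

The pairing runs crosswise. C2, with its two methyl groups, bonds to C5, the carbon that bears oxygen in the other molecule. C6, with its methyl and ethyl groups, bonds to C9, the carbon that bears oxygen in the first-named ketene. Each new bond joins an alkyl-bearing carbon to an oxygen-bearing carbon. Both oxygen atoms stay double-bonded to their carbons.

The product `CC[C:6]1(C)[C:9](=O)[C:2](C)(C)[C:5]1=O` has a new four-membered ring of C2, C9, C6 and C5, in that order around it. C2 now bears two methyl groups and two ring bonds, C6 a methyl group, an ethyl group and two ring bonds, and C9 and C5 each stand between C2 and C6 as ring carbons with one oxygen apiece.

Both barriers count from the separated molecules, at B3LYP-D3(BJ)/def2-SVP, with geometries and harmonic frequencies of that level, as ideal gases at 298.15 K and 1 atm each; in this class two molecules meet at the saddle point. A Gibbs free energy of activation adds to the electronic barrier the changes in zero-point energy, thermal enthalpy and, times minus the temperature, entropy. In electronic energy 14.7 kcal/mol, in free energy 29.6 kcal/mol: this reaction's correction comes to +14.9 kcal/mol. By itself the entropy term is +14.5 kcal/mol: two molecules that moved freely are one unit at the saddle point, and that motion is now vibration. Four in five of 99 counted reactions of the class show a correction from +12.9 kcal/mol to +14.7 kcal/mol, median +13.8 kcal/mol; here it lies over that range. A margin of 0.9 kcal/mol around the electronic barrier plus 13.8 kcal/mol took in at least four in five of these reactions: keep it for a further reaction. This reaction's own sum, 28.5 kcal/mol, misses the computed 29.6 kcal/mol by 1.1 kcal/mol: outside the margin.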